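In `CC[C@@:1]1(c2ccc(F)cc2)[CH2:7][C:5](=O)[O:2]1>>CC[C:1](c1ccc(F)cc1)=[O:2].O=[C:5]=[CH2:7]` the bonds at stake are C7-C1 and O2-C5, which break, and C7-C5 and C1-O2, each of which rises to a double bond. As drawn, from left to right, this step is a [2+2] cycloreversion of a beta-lactone to a ketene and a carbonyl compound.

The reactant `CC[C@@:1]1(c2ccc(F)cc2)[CH2:7][C:5](=O)[O:2]1` is a four-membered ring, closed through C1, C7, C5 and O2 in that sequence. C1 carries O2, C7, an ethyl group and a para-fluorophenyl group; these are four different substituents, and C1 is the one stereocentre of the molecule, drawn with a defined configuration. C7 is a methylene group, joined to C1 and to C5. C5 is the carbonyl carbon of the ring's ester group: it bears a carbonyl oxygen outside the ring and is joined to C7 and to the ring oxygen O2. O2 bridges C5 and C1.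

The ethyl group, the para-fluorophenyl group, the two hydrogens on C7 and the carbonyl oxygen on C5 all stand on the reacting atoms, and none of their bonds is among those that change as drawn. The two bonds that break lie across the ring from each other and share no atom.

The products are two separate molecules, and the ring is gone. In the carbonyl compound `CC[C:1](c1ccc(F)cc1)=[O:2]`, the new feature is the double bond between C1 and O2; C1 now bears that oxygen, the ethyl group and the para-fluorophenyl group, and it is no longer a stereocentre. In the ketene `O=[C:5]=[CH2:7]`, the new feature is the double bond between C7 and C5; C7 bears its two hydrogens and C5 its carbonyl oxygen. The structures as drawn leave the sequence of these bond changes open.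

B3LYP-D3(BJ)/def2-SVP for energies, geometries and harmonic frequencies alike, an ideal gas at 298.15 K and 1 atm; in this class one molecule passes through the saddle point, and barriers count from the reactant at its lowest located minimum. A Gibbs free energy of activation adds to the electronic barrier the changes in zero-point energy, thermal enthalpy and, times minus the temperature, entropy. In electronic energy 47.5 kcal/mol, in free energy 44.6 kcal/mol: this reaction's correction comes to -2.9 kcal/mol. By itself the entropy term is -0.7 kcal/mol: on one molecule's way to the saddle point, translation and nearly all rotation stay as they were. Over 166 counted reactions of the class: a median of -3.4 kcal/mol, -4.2 kcal/mol to -2.7 kcal/mol for four in five; here it lies inside that range. Taking 3.4 kcal/mol off the electronic barrier of each of these reactions gave the one in free energy to within 0.8 kcal/mol in at least four cases in five: the margin to keep. Here: 44.1 kcal/mol with the median correction, 44.6 kcal/mol by the calculation: 0.5 kcal/mol apart, inside the margin.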